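`N#C/[CH:9]=[CH:2]/[CH2:6][B:4](Cl)Cl>>N#C[C@H:9]([CH:2]=[CH2:6])[B:4](Cl)Cl`

`N#CC/[CH:9]=[CH:2]/[CH2:6][B:4](Cl)Cl>>N#CC[C@H:9]([CH:2]=[CH2:6])[B:4](Cl)Cl`

The pair shown is made of two reactions of a single class: each time, from left to right as drawn, a 1,3-borotropic shift of an allylboron compound.

The single change between the two structures is the group on C9: the cyano member has a cyano group there, and the cyanomethyl member has a cyanomethyl group, whose methylene carbon stands between C9 and the cyano carbon. On the left-hand side of each reaction stands an allylboron compound: boron B4, bearing two chlorines, is bonded to the methylene carbon C6, and C2 links C6 to C9, with a double bond between C2 and C9. The right-hand side holds an isomer with a terminal vinyl group on a stereogenic C9. This side has the new bond B4-C9, and B4-C6 is lost. C2-C9 drops to a single bond, and C6-C2 rises to a double bond. On both sides the varied group sits on C9, an atom whose bonds change.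

Two reaction energies within 1.0 kcal/mol of each other are too close to call; otherwise the more negative one is named as the lower; reactants and products keep the structures optimised at B3LYP-D3(BJ)/def2-SVP, where their harmonic frequencies are computed as well; one definition serves both members: right-hand side less left-hand side, taken between the reactant and the product, each at its lowest located minimum; what is compared throughout is the reaction energy at B3LYP-D3(BJ)/def2-SVP in the gas phase; free energy is meant at 298.15 K, with each molecule as an ideal gas at 1 atm.

In electronic energy the cyano member shows a reaction energy of 5.6 kcal/mol, the cyanomethyl member one of 1.7 kcal/mol: the cyanomethyl member is lower in reaction energy by 3.9 kcal/mol.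

In free energy, 6.2 kcal/mol is computed as the reaction energy of the cyano member, 2.8 kcal/mol as that of the cyanomethyl member: the cyanomethyl member is lower in reaction energy by 3.4 kcal/mol.

The cyanomethyl member's reaction energy less the cyano member's equals the energy of an exchange on paper, in which the cyanomethyl member's reaction runs forwards and the cyano member's backwards.

The cyano member's reaction energy shifts by +0.6 kcal/mol between electronic energy and free energy; the cyanomethyl member's shifts by +1.1 kcal/mol; that takes the difference from -3.9 kcal/mol to -3.4 kcal/mol: a change of 0.5 kcal/mol.

Within the class (128 counted pairs from 93 reactions), this change of the kind of energy shifts a reaction energy by 0.7 kcal/mol and the difference within a pair by 1.3 kcal/mol, median sizes; in eight pairs out of ten the difference changes by at most 2.0 kcal/mol; of 103 pairs with a lower member in electronic energy, that member is still the lower in free energy in 96, the other one in none, and the call is too close in 7; this pair was itself counted for the class.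

On a further pair from this class, carry the difference in electronic energy over unchanged; eight times out of ten the difference in free energy lies within 2.0 kcal/mol of that; of the 103 ranked pairs the ranking survives in 96; single reaction energies are shifted no more than differences in this class: 0.7 kcal/mol against 1.3 kcal/mol in the median; the 2.0 kcal/mol reflects how the differences scatter, not how accurate the harmonic treatment is.

Carried over unchanged, this pair's difference would be off by 0.5 kcal/mol, within the 2.0 kcal/mol allowed; the cyanomethyl member stays the lower member, in electronic energy and in free energy.

How often such an estimate holds was counted on some computed cases of the class; for further cases it may hold less often.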